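The forecaster thought of the double bond at once. I write the step out and look at it the same way. The step as drawn: `[N-:5]=[N+:9]=[O:3].CC(C)O[C:8]1=[CH:4]CCCC1>>CC(C)O[C@:8]12CCCC[C@H:4]1[N:5]=[N:9][O:3]2`.

The step drawn here, read from left to right, is a 1,3-dipolar cycloaddition of nitrous oxide to an alkene.

Partner A is `[N-:5]=[N+:9]=[O:3]`, which bears O3, N5 and N9, and partner B is `CC(C)O[C:8]1=[CH:4]CCCC1`, which bears C4 and C8.

I read the drawing before anything else. Partner A is a chain of three atoms, with N9 in the middle, N5 at one end and O3 at the other. Partner B is a six-membered ring with a double bond between C8 and C4. C8 carries the isopropoxy oxygen. C4 carries one hydrogen.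

Now the product. O3 is bonded to C8, and N5 is bonded to C4. Two bonds form: O3-C8 and N5-C4. C8-C4 drops to a single bond, and so does O3-N9. The new ring counts five atoms: O3, N9, N5, C4 and C8. It shares C4 and C8 with the old six-membered ring.

I follow the forecaster's reasoning step by step. The forecaster reasoned that the isopropoxy oxygen would push electron density onto C4. That should make C4 the nucleophilic end of the double bond. C8 should then be the electrophilic end. The forecaster judged N5 to be the electrophilic end of partner A. The forecaster thought O3 a poor nucleophile. So the attack of C4 on N5 should be the leading interaction. The forecaster pictured N5-C4 as partly formed at the transition state. It expected O3-C8 to be still long there.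

Then I ask how hard the step should be. The forecaster argued that partner A would be sluggish. Its frame would have to bend a good deal on the way to the transition state, and that bending should cost energy. The forecaster reasoned that the ether oxygen of partner B should ease the barrier compared with a plain alkene. The forecaster concluded that the bending penalty and the cost of organising two partners would still keep the barrier up.

One last question remains for the forecast: where on the path should the transition state lie? N5-C4 should be substantially formed there, and O3-C8 should be only beginning. The forecaster concluded that this would be a central transition state.

Now I turn to the calculation. I settle the shape of the path before anything else. The path runs in one stage.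

I go to the oxygen end of the new ring. The optimised structure has O3-C8 at 2.26 Å at the transition state. The forecast of 2.50 Å for O3-C8 turned out 0.24 Å too long.

I move to the nitrogen end. The same structure has N5-C4 at 1.99 Å. The forecast of 2.05 Å for N5-C4 turned out 0.06 Å too long, which counts as a hit.

I jump to the far end of the path for comparison. There I find O3-C8 at 1.44 Å at the product end of the path and N5-C4 at 1.48 Å.

Lengths are one measure, and I want a second one. By bond order is meant the Wiberg bond order in the IAO basis, by charge the IAO charge, at B3LYP-D3(BJ)/def2-SVP. How far have the two new bonds come? The saddle point carries an O3-C8 bond order of 0.21 at the transition state and an N5-C4 bond order of 0.47. The bonds of the partners stand at an O3-N9 bond order of 1.37, a C8-C4 bond order of 1.36 and an N5-N9 bond order of 2.03. O3-C8 has made 24% of its change in bond order. N5-C4 has made 48% of its change in bond order. The two forming bonds have made 36% of their change in bond order on average. The calculation also yields a synchronicity of 0.67 at the transition state. The blind forecast that the transition state would be central does not hold: this is an early transition state. As for the two new bonds, along the path O3-C8 lags behind N5-C4.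

Next I look at the electrons. Partner A has the HOMO of partner A at -9.4 eV at B3LYP-D3(BJ)/def2-SVP and the LUMO of partner A at -0.5 eV at B3LYP-D3(BJ)/def2-SVP. Partner B has the HOMO of partner B at -5.7 eV at B3LYP-D3(BJ)/def2-SVP and the LUMO of partner B at 0.9 eV at B3LYP-D3(BJ)/def2-SVP. I set the two pairings side by side. The gap from the HOMO of partner A to the LUMO of partner B at B3LYP-D3(BJ)/def2-SVP, 10.3 eV, is larger than the gap from the HOMO of partner B to the LUMO of partner A at B3LYP-D3(BJ)/def2-SVP, 5.2 eV. I check where the charge goes. Partner B has given up 0.30 e of charge at the transition state.

Now the energies, and I fix their terms before I use one. Unless the sentence names something else, read every energy as free energy (harmonic, 1 M) at M06-2X/def2-TZVP on geometries from B3LYP-D3(BJ)/def2-SVP in the gas phase and every barrier as measured from the complex of the two partners. I begin with the price of reaching the saddle point from the separated partners. The 37.9 kcal/mol of electronic energy to distort partner A, the 11.3 kcal/mol of electronic energy to distort partner B and the electronic interaction energy of -27.7 kcal/mol between them add up to the barrier of 21.5 kcal/mol in electronic energy above the separated molecules at B3LYP-D3(BJ)/def2-SVP in the gas phase.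

I note the balance of the whole step. The ring closure carries a -1.7 kcal/mol reaction energy in free energy (harmonic, 1 M) between the minima at the two ends of the path at M06-2X/def2-TZVP//B3LYP-D3(BJ)/def2-SVP in the gas phase.

Last comes a 38.1 kcal/mol barrier in free energy (harmonic, 1 M) above the complex of the two partners at M06-2X/def2-TZVP//B3LYP-D3(BJ)/def2-SVP in the gas phase. The blind forecast of 31.0 kcal/mol for the barrier in free energy (harmonic, 1 M) above the complex of the two partners at M06-2X/def2-TZVP//B3LYP-D3(BJ)/def2-SVP in the gas phase turned out 7.1 kcal/mol too low.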